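`FC(F)(F)C(F)(F)[CH:2]=[CH2:7].C1CC1[C:3](=[O:5])[O:9][OH:10]`

Start with what sits on the reacting atoms. C2 carries a pentafluoroethyl group, while C7 is a plain methylene end of the double bond. On the other molecule, O9 and O10 form a peroxide chain on the carbonyl carbon C3, H10 sits on O10, and C3 also bears a cyclopropyl ring. Here is the step as drawn: `FC(F)(F)C(F)(F)[CH:2]=[CH2:7].C1CC1[C:3](=[O:5])[O:9][OH:10]>>FC(F)(F)C(F)(F)[C@@H:2]1[CH2:7][O:10]1.C1CC1[C:3]([OH:5])=[O:9]`. The step drawn here, read from left to right, is an epoxidation of an alkene by a peracid (the Prilezhaev reaction). Which bonds change? C7-O10 and C2-O10 form, O10-O9 breaks, O10-H10 breaks and H10-O5 forms, C7-C2 and C3-O5 drop to single bonds, and C3-O9 rises to a double bond.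

What can you reason from the structures alone? The forecaster reasoned that the attack on the double bond would be electrophilic. The forecaster argued that the pentafluoroethyl group would drain electron density from that bond and raise the barrier noticeably. The forecaster judged that the cyclopropyl group would neither help nor hinder much. The forecaster reasoned that a weak oxygen-oxygen bond and a carbon-carbon pi bond would give way to two strong carbon-oxygen sigma bonds. It thought the fluorine near the new ring would destabilise the product a little. It concluded that the oxygen-oxygen cleavage should outweigh this and expected a strongly exothermic step.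

Now, how high is the barrier? What follows is electronic energy at ωB97M-V/def2-TZVP on geometries from B3LYP-D3(BJ)/def2-SVP in the gas phase wherever nothing else is named, with each barrier counted from the separated molecules. The saddle point of this step has a barrier in electronic energy above the separated molecules at ωB97M-V/def2-TZVP//B3LYP-D3(BJ)/def2-SVP in the gas phase that comes to 29.7 kcal/mol. Concerning that height, the blind forecast of 22.0 kcal/mol for the barrier in electronic energy above the separated molecules at ωB97M-V/def2-TZVP//B3LYP-D3(BJ)/def2-SVP in the gas phase came out 7.7 kcal/mol too low.

Where else can the count begin? A second count gives a barrier in electronic energy above the complex of the two partners at ωB97M-V/def2-TZVP//B3LYP-D3(BJ)/def2-SVP in the gas phase that comes to 34.1 kcal/mol. How far apart do the two zeros lie on the method that made the geometries? Counted from the complex of the two partners the barrier in electronic energy at B3LYP-D3(BJ)/def2-SVP in the gas phase is 7.1 kcal/mol higher than counted from the separated molecules. Keep basis-set superposition in mind: with a double-zeta basis, partners that sit close use each other's basis functions, so the complex and the saddle point both come out a few kcal/mol too low relative to the separated molecules.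

Now keep the structures and change only the method for the energy. With the saddle point and the minima on both sides kept as optimised at B3LYP-D3(BJ)/def2-SVP, the barrier in electronic energy above the separated molecules in the gas phase comes to 17.8 kcal/mol at B3LYP-D3(BJ)/def2-SVP, 27.7 kcal/mol at ωB97X-D/6-311+G(d,p), 27.8 kcal/mol at ωB97X-D/def2-SVP and 29.7 kcal/mol at ωB97M-V/def2-TZVP. What does each change amount to? Set against B3LYP-D3(BJ)/def2-SVP, ωB97X-D/def2-SVP//B3LYP-D3(BJ)/def2-SVP raises the barrier, counted from the separated molecules, by 10.0 kcal/mol, both in electronic energy in the gas phase. Set against B3LYP-D3(BJ)/def2-SVP, ωB97X-D/6-311+G(d,p)//B3LYP-D3(BJ)/def2-SVP raises the barrier, counted from the separated molecules, by 9.9 kcal/mol, both in electronic energy in the gas phase.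

And where does the step lead? The step has a -47.4 kcal/mol reaction energy in electronic energy between the separate, relaxed molecules of the two sides at ωB97M-V/def2-TZVP//B3LYP-D3(BJ)/def2-SVP in the gas phase. The blind forecast of -50.0 kcal/mol for the reaction energy in electronic energy between the separate, relaxed molecules of the two sides at ωB97M-V/def2-TZVP//B3LYP-D3(BJ)/def2-SVP in the gas phase came out 2.6 kcal/mol too low. The path shows a -52.8 kcal/mol reaction energy in electronic energy between the minima at the two ends of the path at ωB97M-V/def2-TZVP//B3LYP-D3(BJ)/def2-SVP in the gas phase. It also shows a -53.2 kcal/mol reaction energy in electronic energy between the minima at the two ends of the path at B3LYP-D3(BJ)/def2-SVP in the gas phase.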